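The forecaster pictured a single exchange of two substituents across one carbon-carbon bond, with both migrating atoms bridging the two carbons at once. The structures show what has to happen. In the reactant `C[NH:6][CH2:4][C:5](C)(O)[O:3]N` the methylamino nitrogen N6 is bonded to the methylene carbon C4, and the aminooxy oxygen O3 is bonded to C5, the carbon that also carries a methyl group and a hydroxyl group. In the product `C[NH:6][C:5](C)(O)[CH2:4][O:3]N` the two heteroatoms have changed places. C5-N6 forms and C4-O3 forms, while C5-O3 breaks and C4-N6 breaks. The reacting atoms C4, C5, O3 and N6 make up a ring of four atoms at the transition state.

The forecaster reasoned that two atoms bridging the same edge of the molecule would make such a double shift intrinsically costly. It reasoned that the electrons of the four changing bonds would be spread over three-centre arrays, and that no lone pair could open a route by heterolysis in the gas phase. A very high barrier was therefore expected. On the place of the saddle point, the forecaster argued that C5 would keep its methyl and hydroxyl groups on both sides, and that two oxygens on one carbon should be worth about as much as one oxygen and one nitrogen. The step should then be close to thermoneutral, and the forecaster concluded that the transition state would be central. For the partial bonds, the forecaster thought that each migrating atom would sit at a stretched distance from its new carbon. It reasoned that oxygen would bridge more tightly than the amine nitrogen, so that C4-O3 should be the shorter of the two forming bonds and C5-N6 the longer.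

Geometry comes first in the calculation. At the reactant minimum the two bonds that are to be given up are ordinary single bonds, with C5-O3 measuring 1.42 Å at the reactant end of the path and C4-N6 measuring 1.46 Å. The optimised saddle point has a single imaginary frequency of 758i cm-1, and the new bond to nitrogen appears in it with C5-N6 measuring 1.81 Å at the transition state. For this distance, the forecast of 2.05 Å for C5-N6 came out 0.24 Å too long. The oxygen is found on the other side of the ring, with C4-O3 measuring 2.11 Å. The forecast of 1.95 Å for C4-O3 came out 0.16 Å too short. The two bonds being given up complete the ring, with C5-O3 measuring 2.36 Å and C4-N6 measuring 1.68 Å. Of the two distances from oxygen to carbon, C4-O3 at the transition state, 2.11 Å, is shorter than C5-O3, 2.36 Å.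

How far each bond has come is a question of bond orders and charges; the charges are IAO charges and the bond orders are of Wiberg's kind, in the IAO basis. For the two forming bonds, the bond order of C5-N6 at the transition state, 0.52, is larger than that of C4-O3, 0.23. For the two breaking bonds, the bond order of C5-O3 at the transition state, 0.10, is smaller than that of C4-N6, 0.66. Expressed as progress, C5-O3 has covered 93% of the way to its product bond order at the transition state, whereas C4-O3 has covered 21% of the way to its product bond order. As for the sequence, along the path C5-O3 changes before C4-O3, and the path runs in one stage. The oxygen carries -0.35 e on O3 at the reactant end of the path and -0.67 e on O3 at the transition state. The carbon it departs from has 0.41 e on C5 at the reactant end of the path and 0.40 e on C5 at the transition state. The spread among the four bonds is summarised by a synchronicity of 0.71 at the transition state. Averaged over the ring, the four forming and breaking bonds have made 50% of their change in bond order on average at the transition state. Concerning the place of the saddle point on the path, the blind forecast that the transition state would be central holds: the saddle point is central.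

Energies remain, and a convention is needed for them: unless something else is named, an energy here is an electronic energy at B3LYP-D3(BJ)/def2-SVP in the gas phase, and a barrier is counted from the minimum at the reactant end of the path. The two minima are separated by a reaction energy of 2.9 kcal/mol in electronic energy between the minima at the two ends of the path at B3LYP-D3(BJ)/def2-SVP in the gas phase. Single points on the same geometries yield a barrier of 88.2 kcal/mol in electronic energy above the minimum at the reactant end of the path at M06-2X/def2-TZVP//B3LYP-D3(BJ)/def2-SVP in the gas phase. A further functional leads to a barrier of 86.7 kcal/mol in electronic energy above the minimum at the reactant end of the path at ωB97M-V/def2-TZVP//B3LYP-D3(BJ)/def2-SVP in the gas phase. At the level of the geometry itself, the climb to the four-atom ring comes out as a barrier of 86.1 kcal/mol in electronic energy above the minimum at the reactant end of the path at B3LYP-D3(BJ)/def2-SVP in the gas phase. The blind forecast of 55.0 kcal/mol for the barrier in electronic energy above the minimum at the reactant end of the path at B3LYP-D3(BJ)/def2-SVP in the gas phase came out 31.1 kcal/mol too low.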